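`CC(C)[N+:7]([B-:8](F)(F)[CH2:9][CH:5]=[CH2:1])=[CH2:4]>>CC(C)[N:7]([B:8](F)F)[CH2:4][CH2:1][CH:5]=[CH2:9]`

`COC(=O)C[N+:7]([B-:8](F)(F)[CH2:9][CH:5]=[CH2:1])=[CH2:4]>>COC(=O)C[N:7]([B:8](F)F)[CH2:4][CH2:1][CH:5]=[CH2:9]`

Taken from left to right as drawn, each of the two reactions is a transfer of the allyl group from boron to the imine carbon within the adduct of an allylborane with an imine, over a ring of six, giving an aminoborane.

The isopropyl member and the (methoxycarbonyl)methyl member share one reacting framework, with the same labels on its atoms. Each left-hand side is a single molecule: N7 bears a formal positive charge and carries a double bond to the methylene carbon C4, and it is joined to B8, which bears a formal negative charge, two fluorine atoms and an allyl chain attached through C9, with C5 and the terminal C1 beyond it. Each right-hand side is a neutral aminoborane, in which N7 carries a chain that runs through C4, C1, C5 and C9. The new bond is C1-C4, and C9-B8 is lost. C1-C5 drops to a single bond, C5-C9 rises to a double bond, and N7-C4 drops to a single bond.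

The one group that is changed stands on N7: an isopropyl group in the isopropyl member, a (methoxycarbonyl)methyl group in the (methoxycarbonyl)methyl member. It is bonded to N7 on both sides, directly on an atom whose bonds change and next to C4 and B8. In the isopropyl group the central carbon is joined to N7; in the (methoxycarbonyl)methyl group a methylene carbon is joined to N7, and the ester group is attached to that methylene carbon.

The four numbers rest on the structures optimised at B3LYP-D3(BJ)/def2-SVP; the four reaction energies are electronic energies, computed for the gas phase; reaction energies are ranked with their signs, the more negative being the lower, and not ranked at 1.0 kcal/mol or less apart; either member's reaction energy is a difference between the reactant and the product, each at its lowest located minimum: right-hand side less left-hand side. The isopropyl member's reaction energy at B3LYP-D3(BJ)/def2-SVP amounts to -22.6 kcal/mol, the (methoxycarbonyl)methyl member's to -25.7 kcal/mol, so that the (methoxycarbonyl)methyl member lies 3.1 kcal/mol lower. The reaction energies at B3LYP-D3(BJ)/def2-TZVP are -21.8 kcal/mol (the isopropyl member) and -25.6 kcal/mol (the (methoxycarbonyl)methyl member): the (methoxycarbonyl)methyl member is lower in reaction energy by 3.8 kcal/mol. The difference, the (methoxycarbonyl)methyl member's reaction energy less the isopropyl member's, is what a formal exchange would cost or give: the (methoxycarbonyl)methyl member's reaction forwards together with the isopropyl member's backwards. The shifts from B3LYP-D3(BJ)/def2-SVP to B3LYP-D3(BJ)/def2-TZVP are +0.8 kcal/mol (the isopropyl member) and +0.1 kcal/mol (the (methoxycarbonyl)methyl member); the difference reads -3.1 kcal/mol at B3LYP-D3(BJ)/def2-SVP and -3.8 kcal/mol at B3LYP-D3(BJ)/def2-TZVP and so changes by 0.7 kcal/mol. For 182 counted pairs from 134 reactions of the class, a reaction energy shifts by 0.9 kcal/mol in the median, a difference by 0.4 kcal/mol (sizes only); eight in ten differences change by 0.8 kcal/mol at most; a lower member can be named at B3LYP-D3(BJ)/def2-SVP in 102 pairs: at B3LYP-D3(BJ)/def2-TZVP the same member is lower in 90, the other in none, and the call is too close in 12; the pairs counted for the class include this pair. For a pair of the class that was not counted, the difference at B3LYP-D3(BJ)/def2-TZVP can be put equal to the one at B3LYP-D3(BJ)/def2-SVP, a rule that is off by 0.8 kcal/mol or less eight times out of ten; the ranking is kept in 90 of 102 ranked pairs; for a single reaction energy the median shift is 0.9 kcal/mol: at least twice a difference's 0.4 kcal/mol; the counts compare one setting with the other and give no verdict on either level. This pair's own difference changes by 0.7 kcal/mol between the two settings, within the rule's 0.8 kcal/mol; the ranking is the same both times: the (methoxycarbonyl)methyl member lies lower at B3LYP-D3(BJ)/def2-SVP and at B3LYP-D3(BJ)/def2-TZVP.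

How often such an estimate holds was counted on some computed cases of the class; for further cases it may hold less often.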